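How high is the barrier in this reaction, `c1c(ccc(NC(/[CH:3]=[CH:4]/[C@H]2C[C@H]([C@@H](O)C2)O)=O)c1)C.[CH:8]1=[CH:9]C[CH:6]=[CH:5]1.FC(c1cc(NC(Nc2cc(cc(c2)C(F)(F)F)C(F)(F)F)=S)cc(C(F)(F)F)c1)(F)F>>[CH:5]1[C@@H:6]2[C@H:3]([C@H:4]([C@H]3C[C@@H](O)[C@@H](O)C3)[C@H:9]([CH:8]=1)C2)C(=O)Nc1ccc(cc1)C.S=C(Nc1cc(C(F)(F)F)cc(c1)C(F)(F)F)Nc1cc(cc(c1)C(F)(F)F)C(F)(F)F`, and how long are the two new bonds at the saddle point?

The forecaster reasoned that the amide would be a weak acceptor because nitrogen donation would compete with the carbonyl. The forecaster had the drawings, the bonds that change, the method and the questions, and no number.

This is a Diels-Alder reaction of an unsaturated carbonyl compound with a thiourea beside it.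

Read the drawing with me, one part at a time. C3 and C4 are the alkene carbons of the substrate, with the amide group on C3 and the ring bearing two hydroxyl groups on C4. C9 and C6 are the two ends of the diene in the cyclopentadiene. Between the reactants and the product, C4-C9 and C3-C6 form. C8-C5 rises to a double bond, while C3-C4, C9-C8 and C5-C6 each drop to a single bond. The diaryl thiourea is drawn the same on both sides.

Let us stay with the forecaster's reasoning a while. The cyclopentyl substituent on C4 was expected to add donation and hinder close approach. This alkene should be sluggish without activation. The thiourea was expected to hold the amide carbonyl oxygen through the hydrogens on its two nitrogens. That contact should make the alkene more electron-poor and lower the barrier. From these effects the forecaster guessed one value for the barrier.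

For the geometry the forecaster reasoned that the carbonyl would polarise the alkene and make C4 the more electrophilic site. Its bond to the diene should run ahead of the other. Binding at the carbonyl should strengthen that imbalance. The branched substituent on C4 should oppose it by hindering close approach, so the imbalance should be moderate. The forecaster expected both bonds to be partly formed at the transition state and C3-C6 to be the longer. The forecaster guessed a length for each bond.

Now to the calculation, and to the energy. Both geometries and energies stem from a neural network potential, OrbMol v2. The potential approximates ωB97M-V/def2-TZVPD. Energies and geometries both carry a correction from a small network taught on related steps at the potential's target DFT level. Barriers are counted from the reactant-side minimum, in gas-phase electronic energy; at the start of the path the molecules form one complex.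

The computation yields a 19.3 kcal/mol barrier. The blind guess of 19.0 kcal/mol for the barrier proved 0.3 kcal/mol too low. Next comes a -23.4 kcal/mol reaction energy between the two end minima, the products staying together as one complex. The barrier is counted from one arrangement and conformer of the partners, and a lower one is not ruled out.

Geometry is the other half of your question, and the new bonds appear as C4-C9 at 1.56 Å in the path's last minimum and C3-C6 at 1.57 Å at the path's product end. GFN2-xTB provided the Wiberg bond orders. The new bonds show a C4-C9 bond order of 0.39 at the transition state and a C3-C6 bond order of 0.23. The alkene bond shows a C3-C4 bond order of 1.44. Among the diene carbons there stand a C9-C8 bond order of 1.42, a C8-C5 bond order of 1.39 and a C5-C6 bond order of 1.51.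

Now for the lengths you asked about. The computed structure has a C4-C9 length of 2.08 Å at the saddle. The forecast of 2.12 Å for C4-C9 turned out 0.04 Å too long. For the other new bond, the calculation places C3-C6 at 2.38 Å at the saddle point. The guess of 2.40 Å for C3-C6 was 0.02 Å too long. The drawing leaves out a hydrogen bond from a hydrogen on nitrogen of the diaryl thiourea to a carbonyl oxygen, present at all three points. Not drawn is a hydrogen bond at all three points, from another hydrogen on nitrogen of the diaryl thiourea to a carbonyl oxygen. The carbonyl group on the alkene lies away from the diene (exo), and the other approach is not told here.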